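Which bonds have to be made and broken when this open chain closes to a ring, atom by atom?

Let us read it off the drawing: `CC(C)c1ccc(/[N:1]=[CH:2]/[C:6](C)=[N+:3]=[N-:4])cc1>>CC(C)c1ccc(-[n:1]2[cH:2][c:6](C)[n:3][n:4]2)cc1`.

The step drawn here, read from left to right, is a ring closure of an alpha-diazoimine to a 1,2,3-triazole.

One bond is new: N1-N4 forms, and it closes the ring. No bond is gone outright. The other changes appear once the product is written with alternating single and double bonds. N1-C2, double in the reactant, drops to a single bond. C2-C6, single in the reactant, rises to a double bond. C6-N3, double in the reactant, drops to a single bond.

Now take each side in turn. The reactant is an open chain. N1 carries an aryl group, a benzene ring with an isopropyl group para to N1. C2 is the imine carbon and carries one hydrogen. C6 carries a methyl group and is double-bonded to N3. N3 is the central atom of the diazo unit and bears a formal plus charge. N4 is the end of that unit, bonded to N3 alone, and bears a formal minus charge.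

The product is a triazole, a five-membered ring of three nitrogens and two carbons, and it is drawn with no formal charges. Both sides contain the same atoms. N4 has two neighbours in the product, N3 and N1. N1 has three neighbours there: the aryl carbon, C2 and N4.

All energies are electronic energies in the gas phase; both levels are run on one set of geometries, from B3LYP-D3(BJ)/def2-SVP; reaction energies are differences between the minima at the two ends of the path.

This step's reaction energy is -20.6 kcal/mol at B3LYP/def2-SVP and -21.5 kcal/mol at B3LYP-D3(BJ)/def2-SVP: a shift of -0.9 kcal/mol.

Within the class, over 38 counted steps, the same change of level shifts the reaction energy by -0.9 kcal/mol in the median, by -1.2 kcal/mol to -0.9 kcal/mol in eight of ten; among those counted, this step lies at the upper end of that span.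

Given a further step of the class, the estimate of the reaction energy at B3LYP-D3(BJ)/def2-SVP is the value at B3LYP/def2-SVP less 0.9 kcal/mol, with a margin of 0.3 kcal/mol (how far that span reaches from its median); what the margin covers is the shift's spread among the counted steps, not the error of either level.

On this step -20.6 kcal/mol less 0.9 kcal/mol gives -21.5 kcal/mol, which is the value computed at B3LYP-D3(BJ)/def2-SVP to the tenth.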